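How far along its path does the saddle point of this step lie, and where does that stand among steps of its kind?

Start with the bonds that have to be made and broken, and read them off `CCOC(=O)[C:3]1=[CH:4][CH:5]=[CH:1][C@@:7]1(C)[C:8](=O)OC>>CCOC(=O)[C@:3]1([C:8](=O)OC)[CH:4]=[CH:5][CH:1]=[C:7]1C`: C8-C3 has to form, and C8-C7 has to break.

The step drawn here, read from left to right, is a [1,5]-sigmatropic shift of an acyl group around a cyclopentadiene ring.

Now take the two molecules in turn. The reactant, `CCOC(=O)[C:3]1=[CH:4][CH:5]=[CH:1][C@@:7]1(C)[C:8](=O)OC`, has a ring of five carbon atoms: C3, C4, C5, C1 and C7, closed by a bond between C7 and C3. Its two double bonds are C3-C4 and C5-C1. C7 is the one saturated ring atom. Besides its two ring neighbours, C3 and C1, it carries a methyl group and C8, so it has no hydrogen. C8 is the carbonyl carbon of a methyl ester group, and that whole group is attached to the ring through C8. C3 carries an ethyl ester group, attached through its own carbonyl carbon, and it has no hydrogen either. C4, C5 and C1 each carry one hydrogen. So the atom that gives up C8 bears a methyl group, and the neighbouring atom that receives C8 already bears an ester group.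

The product, `CCOC(=O)[C@:3]1([C:8](=O)OC)[CH:4]=[CH:5][CH:1]=[C:7]1C`, has the same five ring atoms, and now C3 is the saturated one, with the ethyl ester group and the methyl ester group both on it. C7 keeps its methyl group and has only its ring neighbours besides. The double bonds of the ring have moved as well, and four ring bonds change. C7-C1 rises to a double bond, and C4-C5 rises to a double bond. C3-C4 drops to a single bond, and C5-C1 drops to a single bond. The hydrogens on C4, C5 and C1 stay on their atoms, and the ring stays five-membered throughout. C8 is the atom to watch along the path: it is bonded to C7 at one end and to C3 at the other.

A bond's progress is the share made of its change in Wiberg bond order from end to end of the path; the energies, electronic, in the gas phase, at B3LYP-D3(BJ)/def2-SVP, count from the minimum at the reactant end of the path.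

31.9 kcal/mol up to the saddle point, +3.8 kcal/mol from end to end of the path.

At the saddle point C8-C3 measures 1.92 Å (bond order 0.40) and C8-C7 measures 1.95 Å (bond order 0.39).

At the saddle point the two forming and breaking bonds have come 51% of their way on the mean; its class, 97 steps computed alike, has a median of 50%, with eight of ten from 48% to 52%: this step lies at the upper edge of that span, within a point of its end.

Cut in two at their median reaction energy, -1.7 kcal/mol, these steps stand so: the half with the lower reaction energies has its saddle points at a median of 49%, the other half at 50%: within a point of each other: in this class the two halves do not part; this step is of the half with the higher reaction energies.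

Its class beside two others computed alike, in the order of their median reaction energies; each gives that median and the median of how far the bonds have come at the saddle points: 153 steps of the kind a 1,3-dipolar cycloaddition of an azide to an alkyne: -66.5 kcal/mol, 22%; 167 steps of the kind a loss of carbon dioxide from a beta-lactone ([2+2] cycloreversion to an alkene): -14.9 kcal/mol, 59%; this step's own class, 97 steps: -1.7 kcal/mol, 50%.

A next step of this step's class has 2 points to allow for around the class's median: eight of ten or more of its steps keep within that.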